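Start with what the forecaster could see, and what it could not. It had the structures, the bonds that change, the level, the medium and the question; it had no number from the calculation, neither an energy nor a length. You get the same view now: `CO[c:8]1o[cH:5][cH:6][cH:3]1.FC(F)[CH:2]=[O:4]>>CO[C@:8]12O[C@H:5]([CH:6]=[CH:3]1)[C@@H:2](C(F)F)[O:4]2`.

The step drawn here, read from left to right, is a hetero-Diels-Alder reaction of a diene with a heterodienophile. Partner A is `CO[c:8]1[cH:3][cH:6][cH:5]o1`, which bears C3, C5, C6 and C8, and partner B is `[O:4]=[CH:2]C(F)F`, which bears C2 and O4.

Read the drawing with me. In partner A, C8 carries the methoxy group and is bonded to the ring oxygen, and C5, the other carbon on that oxygen, carries a hydrogen. In partner B, C2 carries the difluoromethyl group and is doubly bonded to O4. What has to happen? C5-C2 forms and C8-O4 forms. C2-O4 drops to a single bond. In the ring, C5-C6 and C3-C8 each drop to a single bond, and C6-C3 rises to a double bond. So C8 ends up bearing three oxygen atoms.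

What did the forecaster make of that? The forecaster reasoned that the methoxy group on C8 would make partner A electron rich and push density toward C5. It reasoned that the difluoromethyl group would make C2 the strongly electrophilic end of partner B. The forecaster expected C5-C2 to be a fairly advanced partial bond at the transition state, and it expected C8-O4 to be still long. The forecaster argued that the pairing of these two partners should lower the electronic barrier. The forecaster reasoned that giving up the intact ring of partner A and tying two molecules together should push the free-energy barrier back up. It concluded that the transition state should sit near the midpoint of the path, and it called that position central.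

Now open the calculation, and take the geometry of the saddle point. Begin with the new carbon-carbon bond. The optimised structure has C5-C2 at 1.84 Å at the transition state; the forecast of 2.05 Å for C5-C2 proved 0.21 Å too long. Turn to the new carbon-oxygen bond, and you meet C8-O4 at 2.22 Å. The forecast of 2.55 Å for C8-O4 proved 0.33 Å too long. For scale, place beside them C5-C2 at 1.57 Å at the product end of the path and C8-O4 at 1.47 Å.

Lengths are one yardstick, and bond orders are another: bond orders are Wiberg bond orders in the IAO basis and charges are IAO charges, at B3LYP-D3(BJ)/def2-SVP. How far has each bond come at the saddle point? The forming bonds show a bond order of 0.60 for C5-C2 at the transition state and a bond order of 0.21 for C8-O4. On the side of partner B stands a bond order of 1.37 for C2-O4. Inside the ring of partner A you find a bond order of 1.61 for C6-C3, a bond order of 1.19 for C5-C6 and a bond order of 1.20 for C3-C8. C5-C2 stands at 62% of its change in bond order, and C8-O4 stands at 24% of its change in bond order. On average the two forming bonds stand at 43% of their change in bond order. The blind forecast that the transition state would be central holds: the saddle point is central.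

Now the energies, under one convention: the setting, unless another is named: free energy (low modes after Grimme, 1 M), ωB97M-V/def2-TZVP//B3LYP-D3(BJ)/def2-SVP, the gas phase, with a barrier measured from the separated molecules. Look at the frontier orbitals next. Partner A has the HOMO of partner A at -5.5 eV at B3LYP-D3(BJ)/def2-SVP, and partner B has the LUMO of partner B at -1.9 eV at B3LYP-D3(BJ)/def2-SVP. Then the opposite pairing: partner B has the HOMO of partner B at -7.9 eV at B3LYP-D3(BJ)/def2-SVP, and partner A has the LUMO of partner A at 0.7 eV at B3LYP-D3(BJ)/def2-SVP. The gap from the HOMO of partner B to the LUMO of partner A at B3LYP-D3(BJ)/def2-SVP, 8.6 eV, is larger than the gap from the HOMO of partner A to the LUMO of partner B at B3LYP-D3(BJ)/def2-SVP, 3.6 eV.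

What does it cost to bring each partner into its shape at the saddle point? The electronic distortion energy of partner B at B3LYP-D3(BJ)/def2-SVP in the gas phase, 19.4 kcal/mol, is smaller than that of partner A, 23.4 kcal/mol. Now put those costs beside the contact between the partners. The 23.4 kcal/mol of electronic energy to distort partner A, the 19.4 kcal/mol of electronic energy to distort partner B and the electronic interaction energy of -38.0 kcal/mol between them add up to the barrier of 4.8 kcal/mol in electronic energy above the separated molecules at B3LYP-D3(BJ)/def2-SVP in the gas phase. Does a surrounding medium move that electronic barrier? The barrier, counted from the separated molecules, moves by 0.4 kcal/mol on the way from the gas phase into the SMD (solvation model based on density) continuum model of acetonitrile, at B3LYP-D3(BJ)/def2-SVP, in electronic energy: the two values count as about the same. The barrier, counted from the separated molecules, moves by 0.1 kcal/mol on the way from the gas phase into the SMD (solvation model based on density) continuum model of toluene, at B3LYP-D3(BJ)/def2-SVP, in electronic energy: the two values count as about the same.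

What about the two ends of the step? The step carries a 2.7 kcal/mol reaction energy between the separate, relaxed molecules of the two sides, in free energy (low modes after Grimme, 1 M) at ωB97M-V/def2-TZVP//B3LYP-D3(BJ)/def2-SVP in the gas phase. And the free-energy barrier itself, how high is it across the levels? On the geometries optimised at B3LYP-D3(BJ)/def2-SVP, the saddle point's and those of the minima on both sides, the barrier in free energy (low modes after Grimme, 1 M) above the separated molecules in the gas phase comes to 18.6 kcal/mol at B3LYP-D3(BJ)/def2-SVP, 17.3 kcal/mol at B3LYP-D3(BJ)/6-31G(d), 22.2 kcal/mol at ωB97X-D/6-311+G(d,p), 20.6 kcal/mol at ωB97X-D/def2-SVP and 21.8 kcal/mol at ωB97M-V/def2-TZVP. The blind forecast of 24.0 kcal/mol for the barrier in free energy (low modes after Grimme, 1 M) above the separated molecules at ωB97M-V/def2-TZVP//B3LYP-D3(BJ)/def2-SVP in the gas phase proved 2.2 kcal/mol too high.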